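The question: how high is the barrier of the step `C/[N+:6]([CH2-:4])=[CH:3]/C.COCC[C:9]#[CH:8]>>COCC[C:9]1=[CH:8][C@@H:3](C)[N:6](C)[CH2:4]1`, and what does that number depend on?

In `C/[N+:6]([CH2-:4])=[CH:3]/C`, N6 carries a methyl group and the formal positive charge, C4 is a methylene end with the formal negative charge, and C3 bears a methyl group and a hydrogen. In `COCC[C:9]#[CH:8]`, C8 is the terminal carbon with its hydrogen, and C9 carries the methoxyethyl chain. Two bonds form, C3-C8 and C4-C9, and a ring of five atoms closes. C3-N6 drops to a single bond, and the product keeps a double bond between C8 and C9. As drawn, from left to right, this step is a 1,3-dipolar cycloaddition of an azomethine ylide to an alkyne.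

The forecaster reasoned that an ylide with only alkyl groups and no conjugating acceptor should sit high in energy. The forecaster judged the alkyne nearly neutral in its electronics. It reasoned that the high-lying occupied orbital of the ylide should make the interaction with the alkyne strong. The barrier was expected to lie below that of two neutral alkenes and above that of an alkyne bearing an ester. The forecaster argued that the reaction energy should gain from two new carbon-carbon bonds, from the erased charge separation and from the high starting point of the ylide.

Here the level is ωB97M-V/def2-TZVP//B3LYP-D3(BJ)/def2-SVP in the gas phase, energies are told in electronic energy and a barrier is measured from the separated molecules, save where something else is named. The calculation gives a 4.4 kcal/mol barrier at ωB97M-V/def2-TZVP//B3LYP-D3(BJ)/def2-SVP in the gas phase, in electronic energy, above the separated molecules. The blind forecast of 11.0 kcal/mol for the barrier in electronic energy above the separated molecules at ωB97M-V/def2-TZVP//B3LYP-D3(BJ)/def2-SVP in the gas phase proved 6.6 kcal/mol too high.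

Next comes the kind of energy, starting from that bare electronic figure. With zero-point energy included, the step has a 6.1 kcal/mol barrier at ωB97M-V/def2-TZVP//B3LYP-D3(BJ)/def2-SVP in the gas phase, in electronic energy with zero-point energy, above the separated molecules. The enthalpy version is a 5.4 kcal/mol barrier at ωB97M-V/def2-TZVP//B3LYP-D3(BJ)/def2-SVP in the gas phase, in enthalpy, above the separated molecules. Free energy comes in as an 18.6 kcal/mol barrier at ωB97M-V/def2-TZVP//B3LYP-D3(BJ)/def2-SVP in the gas phase, in free energy (harmonic, 1 atm), above the separated molecules. Changing the standard state gives a 16.7 kcal/mol barrier at ωB97M-V/def2-TZVP//B3LYP-D3(BJ)/def2-SVP in the gas phase, in free energy (harmonic, 1 M), above the separated molecules.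

The treatment of low modes after Grimme gives each vibration an entropy between that of a harmonic oscillator and that of a free rotor, closer to the rotor the softer the vibration, while zero-point energy and enthalpy stay harmonic. This treatment yields a 19.3 kcal/mol barrier at ωB97M-V/def2-TZVP//B3LYP-D3(BJ)/def2-SVP in the gas phase, in free energy (low modes after Grimme, 1 atm), above the separated molecules. With the standard state changed once more, the value is a 17.4 kcal/mol barrier at ωB97M-V/def2-TZVP//B3LYP-D3(BJ)/def2-SVP in the gas phase, in free energy (low modes after Grimme, 1 M), above the separated molecules.

The remaining choice is the starting point of the count, since the two partners also form a complex. From that complex, the step has a 7.0 kcal/mol barrier at ωB97M-V/def2-TZVP//B3LYP-D3(BJ)/def2-SVP in the gas phase, in electronic energy, above the complex of the two partners. The same zero serves for a 10.0 kcal/mol barrier at ωB97M-V/def2-TZVP//B3LYP-D3(BJ)/def2-SVP in the gas phase, in free energy (harmonic, 1 M), above the complex of the two partners. Counted from the complex of the two partners the barrier in electronic energy at B3LYP-D3(BJ)/def2-SVP in the gas phase is 4.3 kcal/mol higher than counted from the separated molecules. One caution: in a basis of this size each partner borrows the other's basis functions once the two are close, which lowers the complex and the transition state by a few kcal/mol against the separated molecules (basis-set superposition).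

The step leads to the ring. The path has a reaction energy of -81.0 kcal/mol at ωB97M-V/def2-TZVP//B3LYP-D3(BJ)/def2-SVP in the gas phase, in electronic energy, between the minima at the two ends of the path. The geometry method has a reaction energy of -78.8 kcal/mol at B3LYP-D3(BJ)/def2-SVP in the gas phase, in electronic energy, between the minima at the two ends of the path. The two sides have a reaction energy of -83.6 kcal/mol at ωB97M-V/def2-TZVP//B3LYP-D3(BJ)/def2-SVP in the gas phase, in electronic energy, between the separate, relaxed molecules of the two sides. The blind forecast of -72.0 kcal/mol for the reaction energy in electronic energy between the separate, relaxed molecules of the two sides at ωB97M-V/def2-TZVP//B3LYP-D3(BJ)/def2-SVP in the gas phase proved 11.6 kcal/mol too high.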